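Look at the reactant `C[C:9](=[C:7]=[NH:1])[C:5](=[O:8])[C:6]#N` and read off what sits where. C9 carries a methyl group and stands between two reacting carbons. On one side it is doubly bonded to C7, which is doubly bonded in turn to N1, and N1 bears a hydrogen. On the other side it is singly bonded to C5, the carbon that holds O8 and the cyano group through C6. Now look at the product `[H]/[N:1]=[C:7](/[C:6]#N)[C:9](C)=[C:5]=[O:8]`. What has moved? The cyano group has. The C5-C6 bond breaks and the C6-C7 bond forms. C5-C9 rises to a double bond, and C9-C7 drops to a single bond. Four of the labelled atoms, C5, C9, C7 and C6, make up the ring at the transition state, while N1 and O8 stand outside it.

What would you say about this step with only the drawings in hand? A forecaster tried exactly that. The forecaster pictured the migrating carbon as a bridge that would stay partly bonded to both of its termini at once. From that bridging it expected the old bond and the new bond to change in step. The forecaster reasoned that C7 could accept the incoming carbon while C5 released it by turning toward its new double bond, so the shift should pass over one saddle point with nothing in between. The forecaster judged the trade of groups on the two sides to be about even in energy, so the saddle point should sit near the middle of the path. The forecaster thought the shift was of a formally disfavoured kind that the bridging cyano group would only partly rescue, and from this it guessed a value for the climb.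

Now walk along the path with me. Two conventions come in here: barriers are counted from the minimum at the reactant end of the path; unless something else is named they are given in electronic energy, in the gas phase, at B3LYP-D3(BJ)/def2-SVP, and the bond orders are of Wiberg's kind, in the IAO basis. Where do C6 and its two partner carbons stand at the reactant end of the stretch? There, 2% into the stretch of the path in which the bonds change, the electronic energy at B3LYP-D3(BJ)/def2-SVP in the gas phase stands at 13.4 kcal/mol above the minimum at the reactant end of the path; C6-C7 is 2.28 Å long (bond order 0.05), C5-C6 is 1.53 Å long (0.92). Keep your eye on the same two distances and move on to the top of the profile, where 49% into that stretch the energy stands at 44.0 kcal/mol; C6-C7 is 1.84 Å long (bond order 0.49), C5-C6 is 1.79 Å long (0.54).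

How high is the climb, then? For this shift the computed path has a barrier in electronic energy above the minimum at the reactant end of the path at B3LYP-D3(BJ)/def2-SVP in the gas phase that comes to 44.0 kcal/mol. A second treatment on the same geometry yields a barrier in electronic energy above the minimum at the reactant end of the path at ωB97M-V/def2-TZVP//B3LYP-D3(BJ)/def2-SVP in the gas phase that comes to 48.4 kcal/mol. Set against the first of these, the blind forecast of 35.0 kcal/mol for the barrier in electronic energy above the minimum at the reactant end of the path at B3LYP-D3(BJ)/def2-SVP in the gas phase came out 9.0 kcal/mol too low.

Three questions remain about the course of the path. On the number of stages, the blind forecast that the path would run in one stage holds: along the path the bonds change in one stage. Where does the saddle point lie? The forecast that the transition state would be central holds: judged by how far the bond changes have come, the transition state is central. And as for the sequence of C5-C6 and C6-C7, the forecast that the two bonds would change together along the path is left without a verdict here.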